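Could you walk me through how this azomethine ylide and this alkene join into a ring, and where the top of the climb lies?

Gladly; we start from the drawing: `C/[N+:4]([CH2-:3])=[CH:8]/[C:9](C)=O.CO[CH:7]=[CH2:6]>>CO[C@H:7]1[C@@H:8]([C:9](C)=O)[N:4](C)[CH2:3][CH2:6]1`

Take the molecule on the left. N4 carries the formal positive charge and a methyl group. C3 is a methylene end bonded to N4, and it carries the formal negative charge. On the other side of N4 a double bond leads to C8, and C8 bears an acetyl group, whose carbonyl carbon is C9. Now the molecule on the right. A double bond joins C7 and C6; C7 carries a methoxy group, and C6 is a bare methylene end.

As drawn, from left to right, this step is a 1,3-dipolar cycloaddition of an azomethine ylide to an alkene.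

Now read across the arrow. Two bonds form, C3-C6 and C8-C7. C7-C6 drops to a single bond, and so does N4-C8. The methylene end of the ylide meets the methylene end of the alkene, and the carbon with the acetyl group meets the carbon with the methoxy group. The drawn product holds a five-membered ring with a nitrogen in it. On that ring the methoxy group stands on C7, the acetyl group on C8 and the methyl group on N4.

The drawing leaves open the energy of the way across and the order in which the bonds change. To follow the path we need a convention for the numbers. The setting, unless another is named: electronic energy, B3LYP-D3(BJ)/def2-SVP, the gas phase, with a barrier measured from the complex of the two partners. By bond order is meant the Wiberg bond order in the IAO basis.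

Look at C3-C6 and C8-C7 on the climb. 26% of the way along the stretch of the path in which the bonds change, the electronic energy at B3LYP-D3(BJ)/def2-SVP in the gas phase lies 9.6 kcal/mol above the complex of the two partners; C8-C7 measures 2.79 Å (bond order 0.15), C3-C6 measures 2.13 Å (0.38).

Where does the transition state lie? The transition state lies at 30% of the stretch of the path in which the bonds change.

How high is it? The climb comes out as a barrier of 9.8 kcal/mol above the complex of the two partners, in electronic energy at B3LYP-D3(BJ)/def2-SVP in the gas phase. Beside it stands a barrier of 13.3 kcal/mol above the complex of the two partners, in electronic energy at ωB97M-V/def2-TZVP//B3LYP-D3(BJ)/def2-SVP in the gas phase.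

How far have the bond changes come at that point? Judged by how far the bond changes have come at the transition state, 32% on average (under 40% early, over 60% late), the transition state is early; the per cent of the stretch says where it lies on the way, which is another measure.

Do C3-C6 and C8-C7 change together or one after the other? Along the path C3-C6 changes before C8-C7.

At which point of the stretch does each of the two bonds reach the middle of its change? C3-C6 reaches half of its change at 31% of the stretch of the path in which the bonds change, and C8-C7 reaches half of its change at 65% of that stretch.

Along the path the bonds change in one stage.

Now look once more at C8-C7 and C3-C6, the two bonds of the new ring. 99% of the way along the stretch of the path in which the bonds change, the electronic energy at B3LYP-D3(BJ)/def2-SVP in the gas phase lies 24.6 kcal/mol below the complex of the two partners; C8-C7 measures 1.68 Å (bond order 0.86), C3-C6 measures 1.54 Å (0.99).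

At 99% of that stretch the path is not yet at its end: the energy there lies 13.2 kcal/mol above the minimum at the product end of the path. The calculation gives a reaction energy that comes to -37.8 kcal/mol between the minima at the two ends of the path, in electronic energy at B3LYP-D3(BJ)/def2-SVP in the gas phase.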